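In the reaction `[CH3:5][OH:1].c1ccc([C:3](C2CC2)=[O:9])cc1>>[CH2:5]=[O:1].c1ccc([C@H:3](C2CC2)[OH:9])cc1`, a phenyl group and a cyclopropyl group sit on the carbonyl carbon C3 of one molecule, and a hydroxyl group sits on the carbon C5 of the other. The step drawn here, read from left to right, is an uncatalysed transfer of two hydrogens from an alcohol to a carbonyl group. The alcohol is methanol, `[CH3:5][OH:1]`: C5 bears three hydrogens, among them H5, and the oxygen O1 bears H1. The carbonyl partner is the ketone `[O:9]=[C:3](c1ccccc1)C1CC1`, in which C3 has three neighbours: O9, joined to it by a double bond, one carbon of the benzene ring, and one carbon of the cyclopropyl ring. The cyclopropyl ring has three carbons and the benzene ring six, and both stand intact on the product side. Neither molecule carries a formal charge. Two hydrogens change partner in this step: H5 passes from C5 to C3, and H1 passes from O1 to O9. The H5-C5 bond breaks and the H5-C3 bond forms. The O1-H1 bond breaks and the H1-O9 bond forms. The C5-O1 bond rises to a double bond, and the C3-O9 bond drops to a single bond. Both new bonds are bonds to hydrogen, and no bond joins the two carbons C3 and C5 or the two oxygens O1 and O9. One product is formaldehyde, `[CH2:5]=[O:1]`, with two hydrogens left on C5. The other is the secondary alcohol `[OH:9][C@H:3](c1ccccc1)C1CC1`, where C3 now bears four different groups and is drawn with one defined configuration.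

Barriers from the separated molecules, in electronic energy, in the gas phase, on geometries optimised at B3LYP-D3(BJ)/def2-SVP. At B3LYP-D3(BJ)/def2-SVP this step's barrier is 25.3 kcal/mol, at ωB97M-V/def2-TZVP 34.0 kcal/mol: a move by +8.7 kcal/mol. Of its class 75 steps are computed alike: for them that move has a median of +9.1 kcal/mol, and eight of ten lie between +8.6 kcal/mol and +9.8 kcal/mol: this step lies inside that span. Add the class's median to a barrier at B3LYP-D3(BJ)/def2-SVP: in eight of ten or more of these steps the sum lay within 0.7 kcal/mol of the barrier at ωB97M-V/def2-TZVP; on a next step of the class allow for as much. This step's own sum, 34.4 kcal/mol, misses its barrier at ωB97M-V/def2-TZVP by 0.4 kcal/mol: within the allowance; without the median added the miss is 8.7 kcal/mol; this step is itself among the 75 steps counted.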